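The forecaster could see the two sides of the step and which bonds change, and it knew the level and the medium; it could see no number from the calculation. The step as drawn runs `FC(F)(F)[C:2]1=[C:9](c2ccccc2)[CH2:8][C:7](=[O:4])[CH2:6]1>>[O+:4]#[C-:7].FC(F)(F)[C:2]([C:9](c1ccccc1)=[CH2:8])=[CH2:6]`.

What do the structures say? The reactant is a five-membered ring with one ketone group and one carbon-carbon double bond. In the labels, C7 carries O4 and is joined to the two methylene carbons C6 and C8. C2 and C9 form the double bond, with the trifluoromethyl group on C2 and the phenyl group on C9. Two bonds break, C8-C7 and C6-C7, and C7 leaves with O4 as carbon monoxide. In the product C8-C9 and C2-C6 are double bonds, C9-C2 drops to a single bond, and C7-O4 rises to a triple bond.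

The step drawn here, read from left to right, is a cheletropic loss of carbon monoxide from a cyclic ketone to a diene.

What would the climb cost? The forecaster reasoned that two strong carbon-carbon sigma bonds had to break. It argued that this cost would be recovered only once the diene was conjugated. It expected phenyl conjugation to ease the barrier and the loss of a small molecule to help through entropy. The forecaster concluded that these two effects would pull its figure down.

Which of the two bonds would stretch further? The forecaster reasoned that the phenyl group on C9 would conjugate with the incipient C8-C9 double bond. It expected this to favour partial radical or allylic character on that side and to send C8-C7 ahead of C6-C7. The forecaster thought that the trifluoromethyl group on C2 would offer little pi stabilization. It inferred that the C6 side would lag and that C8-C7 would be clearly the longer of the two at the transition state.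

And the look of the transition state? The forecaster pictured both partial bonds as stretched past a normal length yet unsevered. It pictured the diene as partly formed. It concluded that the transition state would be central.

Now the energies. The level is ωB97M-V/def2-TZVP//B3LYP-D3(BJ)/def2-SVP in the gas phase and the energies are given in free energy (low modes after Grimme, 1 M), unless something else is named; a barrier is counted from the reactant at its lowest located minimum.

What does the whole step cost? The calculation arrives at a reaction energy of 13.1 kcal/mol in free energy (low modes after Grimme, 1 M) between the separate, relaxed molecules of the two sides at ωB97M-V/def2-TZVP//B3LYP-D3(BJ)/def2-SVP in the gas phase.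

How high is the pass on the way there? Keeping the structures of the saddle point and of the minima on both sides as B3LYP-D3(BJ)/def2-SVP gave them, the barrier in free energy (low modes after Grimme, 1 M) above the reactant at its lowest located minimum in the gas phase is 53.0 kcal/mol at B3LYP-D3(BJ)/def2-SVP, 53.1 kcal/mol at B3LYP/6-31G(d), 49.4 kcal/mol at B3LYP-D3(BJ)/def2-TZVP, 56.5 kcal/mol at PBE0-D3(BJ)/def2-TZVP and 54.1 kcal/mol at ωB97M-V/def2-TZVP. The blind forecast of 44.0 kcal/mol for the barrier in free energy (low modes after Grimme, 1 M) above the reactant at its lowest located minimum at ωB97M-V/def2-TZVP//B3LYP-D3(BJ)/def2-SVP in the gas phase lies 10.1 kcal/mol under the calculated value.

Next comes the geometry of the saddle point. The ring of the reactant has a C8-C7 distance of 1.53 Å at the reactant end of the path and a C6-C7 distance of 1.53 Å. The optimised saddle point has a C8-C7 distance of 2.12 Å at the transition state. The forecast of 2.28 Å for C8-C7 is 0.16 Å longer than the calculated value. On the opposite side of C7, the structure has a C6-C7 distance of 2.12 Å. The forecast of 2.05 Å for C6-C7 is 0.07 Å shorter than the calculated value and counts as a hit. C8-C7 at the transition state, 2.12 Å, and C6-C7, 2.12 Å, are about the same.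

What motion carries the molecule across the pass? The saddle point comes with a single imaginary frequency of 489i cm-1. Of the stretching of the two breaking bonds in the imaginary mode, C8-C7 makes up 51%.

How far have the bonds come by then? The bond orders are of Wiberg's kind, in the IAO basis and the charges are IAO charges, at B3LYP-D3(BJ)/def2-SVP. The saddle point shows C8-C7 with a bond order of 0.40 at the transition state and C6-C7 with a bond order of 0.40. The carbon skeleton of the diene shows C8-C9 with a bond order of 1.41, C2-C6 with a bond order of 1.41 and C9-C2 with a bond order of 1.34. At the departing group stands C7-O4 with a bond order of 2.27. The departing carbon itself has C7 with a charge of 0.39 e at the reactant end of the path, and then C7 with a charge of 0.22 e at the transition state.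

The last question is how the two breaking bonds move along the path. Along the path C8-C7 and C6-C7 change together. C8-C7 has made 59% of its change in bond order at the transition state, and C6-C7 has made 58% of its change in bond order. On average the two breaking bonds stand at 58% of their change in bond order, and C8-C7 and C6-C7 are about equally far along at the transition state. As to the character of the saddle point, the blind forecast that the transition state would be central holds: the saddle point is central.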